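Let us start with what is drawn in `[CH2:6]=[CH:4]/[CH:3]=[CH:2]/COC[C:1](=[CH2:5])COC`. C1 carries a methoxymethyl group and the methylene end C5. It also carries a tether of a methylene, an oxygen and a methylene, and that tether ends at C2. From C2 runs the chain C2, C3, C4, C6, with double bonds at C3-C2 and C6-C4 and a methylene end at C6. So the molecule holds both partners of a ring closure.

Two bonds form, C6-C5 and C2-C1. C3-C2, C6-C4 and C5-C1 each drop to a single bond, and C4-C3 rises to a double bond. The product `COC[C@@]12CCC=C[C@@H]1COC2` has a five-membered ring holding the oxygen, fused to a six-membered carbon ring with one double bond. The transition state in the calculation has the cis shape.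

How high is that saddle point, and which number do we call the barrier? Barriers are counted from the reactant at its lowest located minimum; unless something else is named they are given in electronic energy, in the gas phase, at ωB97M-V/def2-TZVP//B3LYP-D3(BJ)/def2-SVP. On that footing the step costs a barrier in electronic energy above the reactant at its lowest located minimum at ωB97M-V/def2-TZVP//B3LYP-D3(BJ)/def2-SVP in the gas phase that comes to 25.3 kcal/mol.

Now we let the nuclei vibrate, and the same saddle point stands at a barrier in electronic energy with zero-point energy above the reactant at its lowest located minimum at ωB97M-V/def2-TZVP//B3LYP-D3(BJ)/def2-SVP in the gas phase that comes to 25.9 kcal/mol. Thermal terms come in next, which brings us to a barrier in enthalpy above the reactant at its lowest located minimum at ωB97M-V/def2-TZVP//B3LYP-D3(BJ)/def2-SVP in the gas phase that comes to 24.6 kcal/mol. Going from electronic energy to enthalpy at B3LYP-D3(BJ)/def2-SVP in the gas phase moves the barrier, counted from the reactant at its lowest located minimum, by 0.7 kcal/mol, which counts as about the same.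

What happens when we go on to a free energy? Going from electronic energy to free energy (harmonic, 1 atm) at B3LYP-D3(BJ)/def2-SVP in the gas phase raises the barrier, counted from the reactant at its lowest located minimum, by 4.1 kcal/mol. Back with our reference method, the step costs a barrier in free energy (harmonic, 1 atm) above the reactant at its lowest located minimum at ωB97M-V/def2-TZVP//B3LYP-D3(BJ)/def2-SVP in the gas phase that comes to 29.4 kcal/mol.

We now change the treatment of the low modes, and the step comes to a barrier in free energy (low modes after Grimme, 1 atm) above the reactant at its lowest located minimum at ωB97M-V/def2-TZVP//B3LYP-D3(BJ)/def2-SVP in the gas phase that comes to 28.0 kcal/mol. Going from electronic energy to free energy (low modes after Grimme, 1 atm) at B3LYP-D3(BJ)/def2-SVP in the gas phase raises the barrier, counted from the reactant at its lowest located minimum, by 2.8 kcal/mol.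

One choice remains. A standard state is the reference concentration at which every dissolved species is taken when its free energy is quoted. With the harmonic treatment and that reference, we write a barrier in free energy (harmonic, 1 M) above the reactant at its lowest located minimum at ωB97M-V/def2-TZVP//B3LYP-D3(BJ)/def2-SVP in the gas phase that comes to 29.4 kcal/mol. With the low modes treated as before, we write a barrier in free energy (low modes after Grimme, 1 M) above the reactant at its lowest located minimum at ωB97M-V/def2-TZVP//B3LYP-D3(BJ)/def2-SVP in the gas phase that comes to 28.0 kcal/mol.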